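`Brc1ccc([N+:2]([BH3-:1])=[CH2:3])cc1`

Two bonds are at stake, H1-C3 to be made and B1-H1 to be broken: find them in this reaction, `Brc1ccc([N+:2]([BH3-:1])=[CH2:3])cc1>>Brc1ccc([N:2]([BH2:1])[CH3:3])cc1`. The step drawn here, read from left to right, is a hydride shift from boron to carbon in the Lewis adduct of a borane and an imine. The step starts from the Lewis adduct of the borane and the imine, and the B-N bond stays; the saddle point and the path are computed here for that adduct alone, in the gas phase.

What is the starting molecule? It is a neutral adduct with two formal charges: B1 carries the formal minus charge and three hydrogens, H1 among them, and N2 carries the formal plus charge. What is bonded to N2? It has three partners: B1, C3 through a double bond, and a benzene ring, which holds a bromine at the position opposite N2. What sits at the reacting carbon? C3 is a terminal methylene carbon with two hydrogens and its double bond to N2. Where does H1 start and end? It starts on B1 and ends on C3, two atoms that are both bonded to N2. What is new in the product? H1-C3 forms, making C3 a methyl carbon, and C3-N2 drops to a single bond. B1 now bears two hydrogens, and the formal charges on B1 and N2 are gone.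

The class here is one where one molecule passes through the saddle point; the barriers stand above the reactant at its lowest located minimum, and B3LYP-D3(BJ)/def2-SVP, gas phase, supplied energies, geometries and harmonic frequencies. The energy that vibrations keep at absolute zero, the zero-point energy, differs between starting point and saddle point: that difference is added to the electronic barrier. This step's barrier is 26.4 kcal/mol in electronic energy and 25.0 kcal/mol with zero-point energy: a correction of -1.4 kcal/mol. 108 steps counted for the class: a median correction of -1.4 kcal/mol, four in five between -1.7 kcal/mol and -0.9 kcal/mol; this step's correction lies inside that range. Expect a further step's barrier with zero-point energy to be its electronic barrier less 1.4 kcal/mol, with a margin of 0.5 kcal/mol, as in at least four of five counted steps of the class. Applied here the rule yields 25.0 kcal/mol, the calculation 25.0 kcal/mol; that leaves 0.0 kcal/mol, which is inside the margin.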